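`N#C[C:9]#[C:5][CH2:6][B:7]1OCCO1.[CH2:1]=[O:4]`

How high is the barrier of this step, when one saddle point can be quoted as several numbers? The bonds to make are C9-C1 and B7-O4, and the bond to break is C6-B7, in the reaction `N#C[C:9]#[C:5][CH2:6][B:7]1OCCO1.[CH2:1]=[O:4]>>N#C[C:9](=[C:5]=[CH2:6])[CH2:1][O:4][B:7]1OCCO1`. As drawn, from left to right, this step is a propargylboration of an aldehyde, in which the far end of the triple bond takes the carbonyl carbon over a ring of six. C9 carries the cyano group and is triply bonded to C5; C5 is joined to the methylene carbon C6, and C6 to B7, which sits in a five-membered ring with two oxygen atoms. C1 and O4 are the carbonyl group of the second molecule, and each new bond reaches one of them. Across the reaction, C5-C6 rises to a double bond, C9-C5 drops to a double bond and O4-C1 drops to a single bond.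

How high does the saddle point stand above the separated molecules? How does that number move from one kind of energy to the next? And where does the step lead?

Start with the convention: here the level is ωB97M-V/def2-TZVP//B3LYP-D3(BJ)/def2-SVP in the gas phase, energies are told in electronic energy and a barrier is measured from the separated molecules, save where something else is named. For the bare electronic energy, the calculation arrives at a barrier of 6.0 kcal/mol at ωB97M-V/def2-TZVP//B3LYP-D3(BJ)/def2-SVP in the gas phase, in electronic energy, above the separated molecules. Zero-point energy is the next term, and with it the step shows a barrier of 8.3 kcal/mol at ωB97M-V/def2-TZVP//B3LYP-D3(BJ)/def2-SVP in the gas phase, in electronic energy with zero-point energy, above the separated molecules. Enthalpy follows, with a barrier of 6.6 kcal/mol at ωB97M-V/def2-TZVP//B3LYP-D3(BJ)/def2-SVP in the gas phase, in enthalpy, above the separated molecules. On the geometry side of the method, the barrier, counted from the separated molecules, moves by 0.6 kcal/mol when enthalpy takes the place of electronic energy at B3LYP-D3(BJ)/def2-SVP in the gas phase: the two values count as about the same.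

The free energy of activation is the difference in Gibbs free energy between the transition state and the reactants in their standard state, the quantity that enters the rate constant of transition state theory. For this saddle point the free energy comes to a barrier of 22.3 kcal/mol at ωB97M-V/def2-TZVP//B3LYP-D3(BJ)/def2-SVP in the gas phase, in free energy (harmonic, 1 atm), above the separated molecules. The same change of kind, taken on the geometry side, reads the same in size: the barrier, counted from the separated molecules, rises by 16.3 kcal/mol when free energy (harmonic, 1 atm) takes the place of electronic energy at B3LYP-D3(BJ)/def2-SVP in the gas phase. Treating the low modes after Grimme brings a barrier of 21.3 kcal/mol at ωB97M-V/def2-TZVP//B3LYP-D3(BJ)/def2-SVP in the gas phase, in free energy (low modes after Grimme, 1 atm), above the separated molecules. The standard state is the remaining choice, and the harmonic treatment then has a barrier of 20.4 kcal/mol at ωB97M-V/def2-TZVP//B3LYP-D3(BJ)/def2-SVP in the gas phase, in free energy (harmonic, 1 M), above the separated molecules. With the Grimme treatment, the calculation reaches a barrier of 19.4 kcal/mol at ωB97M-V/def2-TZVP//B3LYP-D3(BJ)/def2-SVP in the gas phase, in free energy (low modes after Grimme, 1 M), above the separated molecules.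

The step has a -37.2 kcal/mol reaction energy at ωB97M-V/def2-TZVP//B3LYP-D3(BJ)/def2-SVP in the gas phase, in electronic energy, between the minima at the two ends of the path. It also shows a -35.4 kcal/mol reaction energy at B3LYP-D3(BJ)/def2-SVP in the gas phase, in electronic energy, between the minima at the two ends of the path.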